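The first thought on seeing the structures concerns the two new bonds in the step as drawn: `c1ccc(S/[CH:8]=[CH:1]/[CH:7]=[CH2:6])cc1.CC(=O)[C:2]#[CH:3]>>CC(=O)[C:2]1=[CH:3][C@@H:8](Sc2ccccc2)[CH:1]=[CH:7][CH2:6]1`. As drawn, from left to right, this step is a Diels-Alder reaction with an alkyne as the dienophile. Turning an acyl group about its bond to the alkyne carbon can give more than one saddle point, and only one of them is given here, so its barrier is not shown to be the lowest; in a check of twelve reactions of ester and ketone alkynes (b3lyp-d3bj with def2-svp, three starts each, one group turned) two or three were found, the next about as high as the lowest on ten. Partner A is `[CH2:6]=[CH:7]/[CH:1]=[CH:8]/Sc1ccccc1`, which bears C1, C6, C7 and C8, and partner B is `[CH:3]#[C:2]C(C)=O`, which bears C2 and C3. C8 carries the phenylthio group and C2 carries the acetyl group. The bonds C6-C2 and C8-C3 form and close a six-membered ring. In the drawing, C1-C8 and C6-C7 each drop to a single bond, C7-C1 rises to a double bond, and C2-C3 goes from a triple to a double bond.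

The forecaster reasoned that the sulfur lone pair should push electron density into the four-carbon chain and that the largest share should land on C6. It reasoned that the acetyl group should withdraw from the alkyne and make C3 the most electrophilic site. The forecaster judged the drawn pairing of C6 with C2 and of C8 with C3 to be a mismatch between the strongest donor site and the strongest acceptor site. The forecaster inferred that this mismatch should raise the electronic part of the barrier somewhat. It thought that the electronic part should still stay moderate with a sulfur-bearing diene and an activated alkyne. The forecaster assumed that joining two molecules into one should add an entropic cost to the free energy. The forecaster expected C8-C3 to be the shorter forming bond because C3 should be the more electron-poor carbon and C8 should carry a polarizable sulfur. The forecaster pictured an early transition state, since the new bonds should still be long and the alkyne should only be beginning to bend.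

The calculation locates a saddle point with a single imaginary frequency of 473i cm-1. For the new bond at C2, the optimised structures have a C6-C2 distance of 1.51 Å at the product end of the path and a C6-C2 distance of 2.32 Å at the transition state. The forecast of 2.35 Å for C6-C2 turned out 0.03 Å too long, which counts as a hit. The new bond at C3 comes out with a C8-C3 distance of 1.48 Å at the product end of the path and a C8-C3 distance of 2.20 Å at the transition state. The forecast of 2.15 Å for C8-C3 turned out 0.05 Å too short, which counts as a hit.

The energies come next. The level is ωB97M-V/def2-TZVP//B3LYP-D3(BJ)/def2-SVP in the gas phase, the energies are given in free energy (harmonic, 1 atm) and a barrier is counted from the separated molecules, unless something else is named. The step as a whole carries a reaction energy of -49.1 kcal/mol at ωB97M-V/def2-TZVP//B3LYP-D3(BJ)/def2-SVP in the gas phase, in free energy (harmonic, 1 atm), between the separate, relaxed molecules of the two sides. The first figure for the height of the pass is a barrier of 11.8 kcal/mol at B3LYP-D3(BJ)/def2-SVP in the gas phase, in electronic energy, above the separated molecules. On the geometries optimised at B3LYP-D3(BJ)/def2-SVP, the saddle point's and those of the minima on both sides, the barrier in free energy (harmonic, 1 atm) above the separated molecules in the gas phase comes to 26.1 kcal/mol at B3LYP-D3(BJ)/def2-SVP, 35.0 kcal/mol at B3LYP/6-31G(d), 31.8 kcal/mol at M06-2X/def2-TZVP, 26.5 kcal/mol at PBE0-D3(BJ)/def2-TZVP and 32.4 kcal/mol at ωB97M-V/def2-TZVP. The blind forecast of 30.0 kcal/mol for the barrier in free energy (harmonic, 1 atm) above the separated molecules at ωB97M-V/def2-TZVP//B3LYP-D3(BJ)/def2-SVP in the gas phase turned out 2.4 kcal/mol too low.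

What do the two partners contribute at the saddle point? In the cost of reshaping them, the electronic distortion energy of partner B at B3LYP-D3(BJ)/def2-SVP in the gas phase, 10.1 kcal/mol, is smaller than that of partner A, 16.4 kcal/mol. Against this stands an electronic interaction energy of -14.8 kcal/mol between the two distorted partners at the transition state at B3LYP-D3(BJ)/def2-SVP in the gas phase. Between the frontier orbitals, the gap from the HOMO of partner B to the LUMO of partner A at B3LYP-D3(BJ)/def2-SVP, 6.5 eV, is larger than the gap from the HOMO of partner A to the LUMO of partner B at B3LYP-D3(BJ)/def2-SVP, 3.8 eV.

The electron distribution and the bonds can now be followed. The bond orders are of Wiberg's kind, in the IAO basis and the charges are IAO charges, at B3LYP-D3(BJ)/def2-SVP. In these terms, partner A has given up 0.12 e of charge at the transition state and partner B has taken up 0.12 e of charge at the transition state. The two forming bonds carry a C6-C2 bond order of 0.26 at the transition state and a C8-C3 bond order of 0.33. Within partner A, the saddle point shows a C7-C1 bond order of 1.35 and a C1-C8 bond order of 1.46. The two forming bonds have made 29% of their change in bond order on average. On the position of the saddle point along the path, the blind forecast that the transition state would be early holds: the saddle point is early.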